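`CC(C)[N+:7](=[CH2:1])[CH-:4][C:3](C)=[C:9](C)[CH3:10]`

A: One group changes between the two structures: the isopropyl group on N7 gives way to a 3-pyridyl group. The isopropyl member runs as `CC(C)[N+:7](=[CH2:1])[CH-:4][C:3](C)=[C:9](C)[CH3:10]>>CC(C)[N:7]([CH3:1])/[CH:4]=[C:3](/C)[C:9](C)=[CH2:10]`, and the 3-pyridyl member runs as `C[C:3]([CH-:4][N+:7](c1cccnc1)=[CH2:1])=[C:9](C)[CH3:10]>>C/[C:3](=[CH:4]/[N:7](c1cccnc1)[CH3:1])[C:9](C)=[CH2:10]`.

B: Where does that group sit relative to the reacting atoms?

A: Read the labels. H10 leaves C10 and lands on C1: H10-C10 breaks and H10-C1 forms. The group stands on N7, and N7 is bonded directly to C1. The group therefore sits next to an atom that gains a bond. C10 stands at the other end of the chain that runs from N7 through C4, C3 and C9.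

B: And the rest of the skeleton? In the drawn product, C10-C9 rises to a double bond, C3-C4 rises to a double bond, C9-C3 drops to a single bond and N7-C1 drops to a single bond. That leaves two questions open. How high is the barrier in each member, and what happens to H10-C1 and H10-C10 at each transition state?

A: Start with the energies. Throughout, unless the sentence names something else, read every energy as electronic energy at ωB97M-V/def2-TZVP on geometries from B3LYP-D3(BJ)/def2-SVP in the gas phase and every barrier as measured from the reactant at its lowest located minimum. In the calculation, going from the 3-pyridyl member to the isopropyl member raises the barrier in electronic energy above the reactant at its lowest located minimum at ωB97M-V/def2-TZVP//B3LYP-D3(BJ)/def2-SVP in the gas phase by 1.2 kcal/mol, from 5.6 kcal/mol to 6.8 kcal/mol.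

B: Now the transition states. The group stands beside C1. The next bond to ask about is H10-C1. How long is it in each member?

A: H10-C1 at the transition state of the 3-pyridyl member, 1.59 Å, is longer than that bond at the transition state of the isopropyl member, 1.53 Å.

B: And the breaking bond, H10-C10, out at the other end of the chain?

A: H10-C10 at the transition state of the 3-pyridyl member, 1.23 Å, is shorter than that bond at the transition state of the isopropyl member, 1.27 Å.

B: Now for bond orders: by bond order is meant the Wiberg bond order in the IAO basis, at B3LYP-D3(BJ)/def2-SVP. How far have the two bonds come in each member?

A: The mean share of their change in bond order that the two forming and breaking bonds have made at the transition state of the 3-pyridyl member, 28%, is smaller than that at the transition state of the isopropyl member, 34%.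

B: Which of the two bonds is further along within each member?

A: At the transition state of the 3-pyridyl member, H10-C10 and H10-C1 are about equally far along, and at the transition state of the isopropyl member, H10-C10 and H10-C1 are about equally far along.

B: How evenly do they change, and where on the path does the saddle point stand?

A: The synchronicity at the transition state of the 3-pyridyl member, 0.97, and that at the transition state of the isopropyl member, 0.98, are about the same. As for its place on the path, the transition state is early in both members.

B: Where does the step end for each member?

A: The reaction energy in electronic energy between the reactant and the product, each at its lowest located minimum at ωB97M-V/def2-TZVP//B3LYP-D3(BJ)/def2-SVP in the gas phase for the 3-pyridyl member, -32.1 kcal/mol, is lower than that for the isopropyl member, -25.4 kcal/mol.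

B: Does the H10-C1 distance at the transition state go along with the barrier in this pair?

A: In this pair the lower barrier in electronic energy above the reactant at its lowest located minimum at ωB97M-V/def2-TZVP//B3LYP-D3(BJ)/def2-SVP in the gas phase goes with the longer H10-C1 distance at the transition state.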